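Which bonds change in the step `C[C:5](C)([C:2](N)=O)[NH:7][CH3:9]>>C[C-:5](C)[NH+:7]=[CH2:9].N[CH:2]=O`, and what does its barrier come to? In the reactant `[CH3:9][NH:7][C:5](C)(C)[C:2](N)=O`, C5 bears four groups: two methyl groups, the amide carbon C2 and the amine nitrogen N7. C2 carries its carbonyl oxygen and an amino group, while N7 bears one hydrogen and the methyl carbon C9, whose three hydrogens include H9. In this step a carbon-hydrogen bond forms, a carbon-carbon bond breaks, a carbon-hydrogen bond breaks and a carbon-nitrogen single bond becomes a double bond; the steps of its class, steps that start from one molecule, taken from two public data sets and computed anew, all share this pattern of bonds between the same elements. Membership goes by the changing bonds and by which of them share an atom, not by what else the molecule bears; the largest member has 10 non-hydrogen atoms. One molecule gives two here. C5-C2 breaks, and the amide carbon C2 leaves C5 with its oxygen and its amino group still attached. C9-H9 breaks, and H9 passes from the methyl carbon C9 to the amide carbon, where C2-H9 forms. One product is formamide, `N[CH:2]=O`, in which C2 bears the former H9 in place of its bond to C5. The other is `[CH2:9]=[NH+:7][C-:5](C)C`, a molecule with two opposite formal charges and a net charge of zero. As drawn, the positive charge stands on N7, which has a double bond to C9, now a methylene end with two hydrogens. The negative charge stands on C5, which now bears three groups. Measured from the minimum at the reactant end of the path, the two barriers share one level, B3LYP-D3(BJ)/def2-SVP in the gas phase, which also gave geometries and harmonic frequencies; in this class one molecule passes through the saddle point. A barrier with zero-point energy is the electronic barrier plus the change in the energy that vibrations retain at absolute zero. This step has an electronic barrier of 62.2 kcal/mol; with zero-point energy it stands at 58.3 kcal/mol: a correction of -3.9 kcal/mol. Among 69 steps of this class the correction runs from -6.5 kcal/mol to -4.4 kcal/mol in four cases of five, with -5.8 kcal/mol as its median; the step told here lies over that range. With only the electronic barrier of a further step in hand: take off 5.8 kcal/mol, keep 1.4 kcal/mol as margin; at least four of five counted steps lay inside. Checked on this step itself: 56.4 kcal/mol from the rule, 58.3 kcal/mol from the calculation, a distance of 1.9 kcal/mol, outside the margin. This step's electronic barrier is better taken from ωB97M-V/def2-TZVP, which on the same geometries gives 69.8 kcal/mol.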